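Look at what the forecaster had in front of it: `Clc1cccc([N:9]=[N+:2]=[N-:7])c1.C1C[CH:3]=[CH:4]O1>>Clc1cccc([N:9]2[N:2]=[N:7][C@@H:3]3CCO[C@H:4]23)c1`. What would you think of first? The forecaster thought of the azide and the ring double bond meeting in a single event. As drawn, from left to right, this step is a 1,3-dipolar cycloaddition of an azide to an alkene. Partner A is `[N-:7]=[N+:2]=[N:9]c1cccc(Cl)c1`, which bears N2, N7 and N9, and partner B is `[CH:3]1=[CH:4]OCC1`, which bears C3 and C4. In the drawing, N9 carries the chlorinated benzene ring and N7 is the free end of the azide. C4 carries the ring oxygen, and C3 is its neighbour across the double bond. Two bonds form, N9-C4 and N7-C3, and a new ring of five atoms closes onto the oxygen ring.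

Which end should bond faster? The forecaster reasoned that the ring oxygen would push electron density onto C3. It reasoned that N7 would be the more electrophilic end of the azide. From that it expected C3 to reach toward N7 ahead of the other pair, with N9-C4 lagging at the oxygen-bearing carbon. Both new bonds should still be long at the saddle point, and N9-C4 should be the longer one. The forecaster guessed a definite length for each.

And how high a climb should you reckon with? The forecaster reasoned that the azide would have to bend and the alkene would have to distort. It expected the oxygen on the alkene and the aryl group on the azide to narrow the frontier gap and to lower the cost somewhat. The forecaster guessed one figure for the barrier. The forecaster judged the transition state to be central because the forming bonds would be long and the rings only partly distorted.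

Now for the calculation. What does the path look like? The path runs in one stage. Where do the two new bonds stand at the saddle point? The optimised structure has N7-C3 at 2.08 Å at the transition state. The forecast of 2.12 Å for N7-C3 was 0.04 Å too long, which counts as a hit. At the oxygen-bearing carbon the same structure has N9-C4 at 2.35 Å. The forecast of 2.42 Å for N9-C4 was 0.07 Å too long, which counts as a hit. For scale, you can set beside them N7-C3 at 1.48 Å at the product end of the path and N9-C4 at 1.46 Å.

How far has the bonding come? Charges are IAO charges and bond orders are Wiberg bond orders in the IAO basis, at B3LYP-D3(BJ)/def2-SVP. The saddle point carries a bond order of 0.39 for N7-C3 at the transition state and a bond order of 0.21 for N9-C4. The bonds already present in the partners carry a bond order of 1.39 for N9-N2, a bond order of 2.04 for N7-N2 and a bond order of 1.46 for C4-C3. N7-C3 stands at 39% of its change in bond order, and N9-C4 stands at 22% of its change in bond order. The two forming bonds have made 30% of their change in bond order on average. The blind forecast that the transition state would be central does not hold: the saddle point is early.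

What does it take to reach that geometry? Unless something else is named, barriers are counted from the separated molecules and given in electronic energy, in the gas phase, at ωB97M-V/def2-TZVP//B3LYP-D3(BJ)/def2-SVP. Reaching it asks for 22.2 kcal/mol of electronic energy to distort partner A into its transition-state shape at B3LYP-D3(BJ)/def2-SVP in the gas phase. Beside that stands 5.4 kcal/mol of electronic energy to distort partner B into its transition-state shape at B3LYP-D3(BJ)/def2-SVP in the gas phase. Next comes an electronic interaction energy of -18.7 kcal/mol between the two distorted partners at the transition state at B3LYP-D3(BJ)/def2-SVP in the gas phase. And the step as a whole? The calculation arrives at a reaction energy of -37.6 kcal/mol at ωB97M-V/def2-TZVP//B3LYP-D3(BJ)/def2-SVP in the gas phase, in electronic energy, between the separate, relaxed molecules of the two sides. How high is the barrier itself? Keeping the structures of the saddle point and of the minima on both sides as B3LYP-D3(BJ)/def2-SVP gave them, the barrier in electronic energy above the separated molecules in the gas phase is 8.8 kcal/mol at B3LYP-D3(BJ)/def2-SVP, 13.3 kcal/mol at M06-2X/6-31G(d), 9.0 kcal/mol at PBE0-D3(BJ)/def2-SVP, 17.4 kcal/mol at ωB97X-D/def2-TZVP and 15.9 kcal/mol at ωB97M-V/def2-TZVP. The blind forecast of 17.5 kcal/mol for the barrier in electronic energy above the separated molecules at ωB97M-V/def2-TZVP//B3LYP-D3(BJ)/def2-SVP in the gas phase was 1.6 kcal/mol too high, which counts as a hit.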